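In `CC(C)(C)[S@:1](=[O:2])[S:5][CH2:6]c1cccc(Cl)c1>>CC(C)(C)[S:1][OH:2].Clc1cccc([CH:6]=[S:5])c1` you have to make H6-O2 and break H6-C6 and S5-S1. What else changes in the drawing? C6-S5 rises to a double bond and S1-O2 drops to a single bond. The step drawn here, read from left to right, is a syn elimination of a thiosulfinate over five centres, giving a thiocarbonyl compound and a sulfenic acid.

Where was the geometry found? The saddle point and the minima on both sides were optimised at B3LYP-D3(BJ)/def2-SVP, and every other level you meet today is a single point on those geometries. At the saddle point the reacting atoms form a ring of five atoms: H6, O2, S1, S5 and C6. Two questions are open now. How high is the barrier, and how far does that number differ from level to level?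

Start at the geometry's own level. The setting, unless another is named: electronic energy, B3LYP-D3(BJ)/def2-SVP, the gas phase, with a barrier measured from the reactant at its lowest located minimum. The saddle point stands at a 14.8 kcal/mol barrier at B3LYP-D3(BJ)/def2-SVP in the gas phase, in electronic energy, above the reactant at its lowest located minimum. For the step as a whole you get a 14.6 kcal/mol reaction energy at B3LYP-D3(BJ)/def2-SVP in the gas phase, in electronic energy, between the separate, relaxed molecules of the two sides.

Now keep the functional and change the basis set. What do you find? The saddle point now stands at a 21.0 kcal/mol barrier at B3LYP-D3(BJ)/def2-TZVP//B3LYP-D3(BJ)/def2-SVP in the gas phase, in electronic energy, above the reactant at its lowest located minimum. The step as a whole comes to a 20.2 kcal/mol reaction energy at B3LYP-D3(BJ)/def2-TZVP//B3LYP-D3(BJ)/def2-SVP in the gas phase, in electronic energy, between the separate, relaxed molecules of the two sides. And the shift? From B3LYP-D3(BJ)/def2-SVP to B3LYP-D3(BJ)/def2-TZVP//B3LYP-D3(BJ)/def2-SVP the barrier, counted from the reactant at its lowest located minimum, rises by 6.2 kcal/mol; both barriers are in electronic energy in the gas phase.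

Next the basis set stays as it is and the functional changes, three times over. The first of the three gives a 20.6 kcal/mol barrier at PBE0-D3(BJ)/def2-TZVP//B3LYP-D3(BJ)/def2-SVP in the gas phase, in electronic energy, above the reactant at its lowest located minimum. Beside it stands a 23.6 kcal/mol reaction energy at PBE0-D3(BJ)/def2-TZVP//B3LYP-D3(BJ)/def2-SVP in the gas phase, in electronic energy, between the separate, relaxed molecules of the two sides. From B3LYP-D3(BJ)/def2-SVP to PBE0-D3(BJ)/def2-TZVP//B3LYP-D3(BJ)/def2-SVP the barrier, counted from the reactant at its lowest located minimum, rises by 5.8 kcal/mol; both barriers are in electronic energy in the gas phase.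

What about the second? Here you have a 24.3 kcal/mol barrier at ωB97X-D/def2-TZVP//B3LYP-D3(BJ)/def2-SVP in the gas phase, in electronic energy, above the reactant at its lowest located minimum. For the whole step there is an 18.8 kcal/mol reaction energy at ωB97X-D/def2-TZVP//B3LYP-D3(BJ)/def2-SVP in the gas phase, in electronic energy, between the separate, relaxed molecules of the two sides. From B3LYP-D3(BJ)/def2-SVP to ωB97X-D/def2-TZVP//B3LYP-D3(BJ)/def2-SVP the barrier, counted from the reactant at its lowest located minimum, rises by 9.5 kcal/mol; both barriers are in electronic energy in the gas phase.

And the third? The calculation has a 24.1 kcal/mol barrier at ωB97M-V/def2-TZVP//B3LYP-D3(BJ)/def2-SVP in the gas phase, in electronic energy, above the reactant at its lowest located minimum. With it goes an 18.6 kcal/mol reaction energy at ωB97M-V/def2-TZVP//B3LYP-D3(BJ)/def2-SVP in the gas phase, in electronic energy, between the separate, relaxed molecules of the two sides. From B3LYP-D3(BJ)/def2-SVP to ωB97M-V/def2-TZVP//B3LYP-D3(BJ)/def2-SVP the barrier, counted from the reactant at its lowest located minimum, rises by 9.3 kcal/mol; both barriers are in electronic energy in the gas phase.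

One level remains, and it differs from the geometry's own in both functional and basis set. What does it give? You get a 19.3 kcal/mol barrier at M06-2X/6-31G(d)//B3LYP-D3(BJ)/def2-SVP in the gas phase, in electronic energy, above the reactant at its lowest located minimum. The step as a whole comes to an 11.8 kcal/mol reaction energy at M06-2X/6-31G(d)//B3LYP-D3(BJ)/def2-SVP in the gas phase, in electronic energy, between the separate, relaxed molecules of the two sides. From B3LYP-D3(BJ)/def2-SVP to M06-2X/6-31G(d)//B3LYP-D3(BJ)/def2-SVP the barrier, counted from the reactant at its lowest located minimum, rises by 4.5 kcal/mol; both barriers are in electronic energy in the gas phase.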